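Problem. An enamine and an amidine are joined in a single step: `C/[CH:1]=[CH:6]\N.[H]/N=[C:5](\C)[NH2:3]>>[H]/N=[C:5](\C)[CH:6](N)[CH:1](C)[NH2:3]`. What barrier and what reaction energy does the calculation give for this step? The convention for the answer: unless something else is named, an energy here is an electronic energy at B3LYP-D3/TZVP in the gas phase, and a barrier is counted from the separate reactants, each as the data set optimised it on its own. The RGD1 data set gives the energies, at B3LYP-D3/TZVP; ours, on the set's geometries, are the bond orders and charges, at B3LYP-D3(BJ)/def2-SVP; the set assigned the saddle point to this reaction with a trained classifier, and it reports no path followed from it at a DFT level.

Solution. Read the drawn structures side by side. In the reactants, C1 and C6 are the two carbons of the double bond in `C/[CH:1]=[CH:6]\N`; C1 carries a methyl group and C6 carries an amino group. In `[H]/N=[C:5](\C)[NH2:3]`, C5 carries a methyl group, the imine nitrogen and the amino nitrogen N3. In the product `[H]/N=[C:5](\C)[CH:6](N)[CH:1](C)[NH2:3]`, C5 keeps its methyl group and its imine nitrogen. Between reactants and product C5-C6 forms, N3-C1 forms and C5-N3 breaks, while C6-C1 drops to a single bond. The four reacting atoms C5, N3, C1 and C6 close a ring of four at the saddle point, and the product is one open-chain molecule.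

How high is the climb? The forecaster reasoned that adding a single bond across a double bond through four centres is disfavoured by orbital symmetry, and it reasoned that such a step would cost much unless a strongly polarised alternative were open. The forecaster judged the polarity to be mismatched. It reasoned that the electrophilic carbon of the amidine would have to bond to the enamine carbon next to nitrogen, and that the amino nitrogen would be pushed onto the carbon that wants it least. The forecaster argued that both reactants would give up the conjugation of their nitrogens, and it thought that nothing in the other groups would make up for that. The calculation gives a 58.8 kcal/mol barrier in electronic energy at B3LYP-D3/TZVP in the gas phase (above the separate reactants, each as the data set optimised it on its own). On the barrier: the blind forecast of 49.0 kcal/mol for the barrier in electronic energy at B3LYP-D3/TZVP in the gas phase (above the separate reactants, each as the data set optimised it on its own) was 9.8 kcal/mol too low.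

What does the four-membered ring look like at the saddle point? The forecaster pictured a tight ring in which the new carbon-carbon bond would still be long, and it expected the breaking carbon-nitrogen bond to be stretched but not gone. The calculation gives 1.93 Å for C5-C6 and 1.93 Å for N3-C1 and 1.51 Å for C5-N3 at the transition state. On the new carbon-carbon contact: the forecast of 2.15 Å for C5-C6 was 0.22 Å too long. On the amidine bond that has to go: the forecast of 1.85 Å for C5-N3 was 0.34 Å too long.

How far has each bond changed in that one picture? A word on the measures: charges are IAO charges and bond orders are Wiberg bond orders in the IAO basis, at B3LYP-D3(BJ)/def2-SVP on the data set's geometries. For the two new bonds, C5-C6 has made 51% of its change in bond order at the transition state, and N3-C1 has made 47% of its change in bond order. For the bond that breaks, C5-N3 has made 24% of its change in bond order. Comparing it with the carbon-carbon bond, at the transition state, C5-N3 is less advanced than C5-C6. The former double bond shows a C6-C1 bond order of 1.19 at the transition state. As an overall measure the calculation gives a synchronicity of 0.80 at the transition state, and the transition state is central.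

What does the product side offer in return? One carbon-nitrogen bond is exchanged for another, and a double bond is exchanged for a new carbon-carbon single bond. The calculation gives a reaction energy of -5.4 kcal/mol in electronic energy at B3LYP-D3/TZVP in the gas phase (between the molecules of the two sides, each as the data set optimised it on its own). For the way back it gives a reverse barrier of 64.3 kcal/mol in electronic energy at B3LYP-D3/TZVP in the gas phase (above the product as the data set optimised it on its own).

The answer: a barrier of 58.8 kcal/mol in electronic energy at B3LYP-D3/TZVP in the gas phase (above the separate reactants, each as the data set optimised it on its own); a reaction energy of -5.4 kcal/mol in electronic energy at B3LYP-D3/TZVP in the gas phase (between the molecules of the two sides, each as the data set optimised it on its own).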